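`CC[CH:2]=[C:4]=O.FC(F)(F)C=[C:5]=[O:7]`

An ethyl group and one hydrogen sit on C2, and a trifluoromethyl group and one hydrogen sit on the carbon next to C5, in the two ketenes of `CC[CH:2]=[C:4]=O.FC(F)(F)C=[C:5]=[O:7]>>CC[C@H:2]1[C:4](=O)[O:7]/[C:5]1=C/C(F)(F)F`. The step drawn here, read from left to right, is a [2+2] cycloaddition of two ketenes to a 4-alkylidene beta-lactone (the diketene type).

In `CC[CH:2]=[C:4]=O`, C2 is doubly bonded to C4, and C4 also carries a doubly bonded oxygen that has no label. The ethyl group therefore stands directly on a reacting carbon. In `FC(F)(F)C=[C:5]=[O:7]`, the carbon with the trifluoromethyl group has no label and is doubly bonded to C5, and C5 is doubly bonded to O7. This trifluoromethyl group stands one atom away from C5. The labelled atoms come from different functions of the two ketenes: C2 and C4 are the two carbons of the carbon-carbon double bond in the ethyl-bearing ketene, while C5 and O7 are the carbonyl carbon and carbonyl oxygen of the other ketene.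

Two bonds form. C2-C5 joins the ethyl-bearing carbon to the carbonyl carbon of the second ketene, and C4-O7 joins the carbonyl carbon of the ethyl-bearing ketene to the oxygen of the second. C2-C4 drops to a single bond, and C5-O7 drops to a single bond. The double bond from C4 to its unlabelled oxygen and the double bond from C5 to its unlabelled carbon are drawn on both sides of the reaction.

The product `CC[C@H:2]1[C:4](=O)[O:7]/[C:5]1=C/C(F)(F)F` has a new four-membered ring of C2, C4, O7 and C5. In it, C2 is a stereocentre bearing the ethyl group and one hydrogen, C4 bears the carbonyl oxygen, O7 links C4 and C5, and C5 bears the exocyclic double bond to the carbon with the trifluoromethyl group.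

Electronic energies in the gas phase, barriers from the separated molecules; both levels on geometries from B3LYP-D3(BJ)/def2-SVP. This step's barrier reads 9.5 kcal/mol at B3LYP-D3(BJ)/def2-SVP and 10.1 kcal/mol at ωB97M-V/def2-TZVP, a move by +0.6 kcal/mol. For that change the class's median is +2.4 kcal/mol over 266 steps computed alike; eight of ten lie between +0.7 kcal/mol and +3.4 kcal/mol; this step lies under the lower end of that span. Add the class's median to a barrier at B3LYP-D3(BJ)/def2-SVP: in eight of ten or more of these steps the sum lay within 1.7 kcal/mol of the barrier at ωB97M-V/def2-TZVP; on a next step of the class allow for as much. This step's own sum, 11.9 kcal/mol, misses its barrier at ωB97M-V/def2-TZVP by 1.8 kcal/mol: more than the allowance.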